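What can be read off the drawing, before any energy is asked for? The methylthio member is `CC[C:3]#[N+:5][O-:4].CS[C:2]1=[CH:8]C(=O)C=CC1=O>>CC[C:3]1=[N:5][O:4][C@@H:8]2C(=O)C=CC(=O)[C@:2]12SC`, and the chloro member is `CC[C:3]#[N+:5][O-:4].O=C1C=CC(=O)[CH:8]=[C:2]1Cl>>CC[C:3]1=[N:5][O:4][C@@H:8]2C(=O)C=CC(=O)[C@:2]12Cl`. The nitrile oxide `CC[C:3]#[N+:5][O-:4]` is common to both. C3-C2 forms and O4-C8 forms, and C3, N5, O4, C8 and C2 end up in a new ring of five atoms. The two members differ in one group. It stands on C2, an atom that takes up a new bond, and its neighbour C8 carries hydrogen in both.

What should that one group do? The forecaster reasoned that the quinone ring would accept electrons from the dipole. It expected chlorine to leave that ring poor in electrons. It expected the methylthio group to feed density into the double bond by conjugation. The forecaster argued that this conjugation would be lost as C2 turned tetrahedral. It concluded that the chloro member should have the lower barrier, with a gap clearly outside the noise.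

What follows is electronic energy at ωB97M-V/def2-TZVP on geometries from B3LYP-D3(BJ)/def2-SVP in the gas phase, with each barrier counted from the separated molecules, wherever nothing else is named. The blind forecast that the chloro member would have the lower barrier holds: the barrier in electronic energy above the separated molecules at ωB97M-V/def2-TZVP//B3LYP-D3(BJ)/def2-SVP in the gas phase for the methylthio member, 11.8 kcal/mol, is higher than that for the chloro member, 9.5 kcal/mol. On the size of the gap, the blind forecast of 3.0 kcal/mol for the gap by which the chloro member would lie below the other, both barriers taken in electronic energy above the separated molecules at ωB97M-V/def2-TZVP//B3LYP-D3(BJ)/def2-SVP in the gas phase, came out 0.7 kcal/mol too large, which counts as a hit. What, then, is the gap itself? The barrier in electronic energy above the separated molecules at ωB97M-V/def2-TZVP//B3LYP-D3(BJ)/def2-SVP in the gas phase of the methylthio member lies 2.3 kcal/mol above that of the chloro member.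

That is energy alone. A sceptic next asks what the reacting atoms look like at the saddle point. By bond order is meant the Wiberg bond order in the IAO basis, by charge the IAO charge, at B3LYP-D3(BJ)/def2-SVP. Where on the path does that point stand? The transition state is early in both members.

The group sits on C2. The bond to ask about is C3-C2, then O4-C8, and then the charges on the atoms they join. The two members are about the same in the C3-C2 distance, the O4-C8 distance, the charge on C3, the charge on O4 and the charge on C8, all at the transition state. That leaves C2 itself, the carbon that bears the group: the charge on C2 at the transition state of the methylthio member, -0.16 e, is more negative than that at the transition state of the chloro member, -0.08 e.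

Where does each member end? The reaction energy in electronic energy between the separate, relaxed molecules of the two sides at ωB97M-V/def2-TZVP//B3LYP-D3(BJ)/def2-SVP in the gas phase for the chloro member, -38.8 kcal/mol, is lower than that for the methylthio member, -35.4 kcal/mol.

How far does the gap hang on the level of theory? The barrier in electronic energy above the separated molecules at B3LYP-D3(BJ)/def2-SVP in the gas phase for the methylthio member, 7.4 kcal/mol, is higher than that for the chloro member, 4.5 kcal/mol.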